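Notes to self on this hydrogen move. What the forecaster could see: the drawn structures, the bonds that change, the level and the medium. What it could not see: any number from the calculation. Start where it started, with the drawing: `C=C(OC)/[CH:9]=[CH:7]\[CH:3]=[CH:6]/[CH2:1]C(F)(F)F>>C=C(OC)[CH2:9]/[CH:7]=[CH:3]\[CH:6]=[CH:1]\C(F)(F)F`. As drawn, from left to right, this step is a [1,5]-sigmatropic hydrogen shift.

Reading the drawing: C1 carries H1, a second hydrogen and the trifluoromethyl group. From C1 the chain runs through C6, C3 and C7 to C9, and C9 is bonded to the carbon that bears the methoxy group and the methylene end. H1-C1 breaks and H1-C9 forms. In the same step C6-C3 drops to a single bond and C7-C9 drops to a single bond, while C1-C6 rises to a double bond and C3-C7 rises to a double bond. The reactant has three carbon-carbon double bonds in a row, joined by single bonds. In the product C9 is saturated and stands between the methoxy-bearing alkene and the diene that ends at C1.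

The forecaster expected the product to lie above the reactant since the conjugated triene would give way to a diene and a detached methoxy alkene. It reasoned that the transition state should lean slightly toward the product, with the bond to C1 a little longer than the bond to C9. The forecaster pictured the hydrogen roughly midway between the two carbons. The forecaster concluded that the transition state would be central. The forecaster thought the trifluoromethyl group would make the hydrogen on C1 somewhat more acidic and would lower the barrier. It argued that the methoxyvinyl group at the receiving end should give a mild push through extra conjugation. The forecaster judged that the substituents would tug in both directions, and it concluded that the barrier should stay near the intrinsic value it assumed for the shift.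

Now the computed structures. The saddle point has a single imaginary frequency of 1601i cm-1. The path has a single stage.

Start at C1, the carbon giving up H1. The path opens with H1-C1 measuring 1.10 Å at the reactant end of the path, and the saddle point has H1-C1 measuring 1.43 Å at the transition state. The forecast of 1.42 Å for H1-C1 was 0.01 Å too short, which counts as a hit.

Then the receiving side. The path ends with H1-C9 measuring 1.10 Å at the product end of the path, and the saddle point has H1-C9 measuring 1.45 Å at the transition state. The forecast of 1.38 Å for H1-C9 was 0.07 Å too short, which counts as a hit.

Lengths are one measure of progress, and bond orders are the other. By bond order is meant the Wiberg bond order in the IAO basis, by charge the IAO charge, at B3LYP-D3(BJ)/def2-SVP. The two bonds to hydrogen show an H1-C9 bond order of 0.43 at the transition state and an H1-C1 bond order of 0.46. Along the chain there is a C1-C6 bond order of 1.37 and a C3-C7 bond order of 1.50. Beside them stand a C6-C3 bond order of 1.42 and a C7-C9 bond order of 1.32. H1-C9 stands at 47% of its change in bond order, and H1-C1 stands at 51% of its change in bond order. The two forming and breaking bonds have made 49% of their change in bond order on average. The calculation adds a synchronicity of 0.96 at the transition state. H1-C1 and H1-C9 are about equally far along at the transition state, and along the path H1-C1 and H1-C9 change together. H1-C9 makes up 50% of the stretching of the two forming and breaking bonds in the imaginary mode, and H1-C1 makes up 50% of the stretching of the two forming and breaking bonds in the imaginary mode. As for where the saddle point sits on the path, the blind forecast that the transition state would be central holds: the saddle point is central.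

Charges next, each atom beside its own value at the start. The hydrogen has a charge of 0.16 e on H1 at the reactant end of the path and then a charge of 0.15 e on H1 at the transition state. The departure carbon has a charge of -0.29 e on C1 at the reactant end of the path and then a charge of -0.25 e on C1 at the transition state. The receiving carbon has a charge of -0.15 e on C9 at the reactant end of the path and then a charge of -0.22 e on C9 at the transition state.

Now the energies. The level is ωB97M-V/def2-TZVP//B3LYP-D3(BJ)/def2-SVP in the gas phase and the energies are given in electronic energy, unless something else is named; a barrier is counted from the reactant at its lowest located minimum. The step carries a reaction energy of 2.1 kcal/mol in electronic energy between the separate, relaxed molecules of the two sides at ωB97M-V/def2-TZVP//B3LYP-D3(BJ)/def2-SVP in the gas phase.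

Continuum media come next. Going from the gas phase to a conductor-like polarizable continuum model of toluene at B3LYP-D3(BJ)/def2-SVP, in electronic energy, moves the barrier, counted from the reactant at its lowest located minimum, by 0.4 kcal/mol, which counts as about the same. Going from the gas phase to the SMD (solvation model based on density) continuum model of toluene at B3LYP-D3(BJ)/def2-SVP, in electronic energy, moves the barrier, counted from the reactant at its lowest located minimum, by 0.4 kcal/mol, which counts as about the same. Going from the gas phase to a conductor-like polarizable continuum model of acetonitrile at B3LYP-D3(BJ)/def2-SVP, in electronic energy, moves the barrier, counted from the reactant at its lowest located minimum, by 0.8 kcal/mol, which counts as about the same.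

Last comes the climb itself: keeping the structures of the saddle point and of the minima on both sides as B3LYP-D3(BJ)/def2-SVP gave them, the barrier in electronic energy above the reactant at its lowest located minimum in the gas phase is 38.3 kcal/mol at B3LYP-D3(BJ)/def2-SVP, 41.8 kcal/mol at B3LYP/6-31G(d), 40.8 kcal/mol at M06-2X/def2-TZVP, 39.7 kcal/mol at ωB97X-D/def2-TZVP and 39.7 kcal/mol at ωB97M-V/def2-TZVP. The blind forecast of 35.0 kcal/mol for the barrier in electronic energy above the reactant at its lowest located minimum at ωB97M-V/def2-TZVP//B3LYP-D3(BJ)/def2-SVP in the gas phase was 4.7 kcal/mol too low.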